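What sits on the reacting atoms of `O=C/[C:8](=[CH:4]\CCC[CH:6]=[CH2:2])[CH:3]=[CH2:7]>>O=C[C:8]1=[CH:3][CH2:7][CH2:2][C@@H:6]2CCC[C@@H:4]21`? C8 carries the aldehyde group and stands between C4 and C3. C7 and C2 are methylene ends, and a chain of three methylene groups ties C4 to C6. The product `O=C[C:8]1=[CH:3][CH2:7][CH2:2][C@@H:6]2CCC[C@H:4]12` is drawn with a six-membered ring fused to a five-membered ring. Two bonds form, C4-C6 and C7-C2. C8-C3 rises to a double bond, and each of C4-C8, C3-C7 and C6-C2 drops to a single bond. As drawn, from left to right, this step is an intramolecular Diels-Alder reaction. The ring fusion at the saddle point is cis.

What could be argued from the structures alone, with no energy in hand? The forecaster reasoned that an unactivated terminal alkene would find no strong match in this diene, and that the aldehyde would bring the wrong polarity. It reasoned that the reactant would rest in an extended form, and that folding it for bond formation would cost energy. The forecaster thought the tether would offset some of that cost. On the reaction energy, trading two pi bonds for two new single bonds should be strongly downhill. The forecaster thought the new bicyclic frame would eat into that gain, and that the loss of the extended conjugation would do so as well.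

Now a scale is needed. What follows is electronic energy at ωB97M-V/def2-TZVP on geometries from B3LYP-D3(BJ)/def2-SVP in the gas phase, with each barrier counted from the reactant at its lowest located minimum, wherever nothing else is named. How high is the climb? The saddle point presents a barrier that comes to 21.7 kcal/mol above the reactant at its lowest located minimum, in electronic energy at ωB97M-V/def2-TZVP//B3LYP-D3(BJ)/def2-SVP in the gas phase. The blind forecast of 27.0 kcal/mol for the barrier in electronic energy above the reactant at its lowest located minimum at ωB97M-V/def2-TZVP//B3LYP-D3(BJ)/def2-SVP in the gas phase turned out 5.3 kcal/mol too high.

Does that number depend on the method? One set of structures, the saddle point and the minima on both sides as optimised at B3LYP-D3(BJ)/def2-SVP, gives a barrier in electronic energy above the reactant at its lowest located minimum in the gas phase of 17.6 kcal/mol at B3LYP-D3(BJ)/def2-SVP, 19.2 kcal/mol at B3LYP-D3(BJ)/def2-TZVP, 22.5 kcal/mol at ωB97X-D/6-311+G(d,p), 21.5 kcal/mol at ωB97X-D/def2-SVP and 21.7 kcal/mol at ωB97M-V/def2-TZVP. How far does each level stand from the geometry's own? Going from B3LYP-D3(BJ)/def2-SVP to B3LYP-D3(BJ)/def2-TZVP//B3LYP-D3(BJ)/def2-SVP, in electronic energy in the gas phase, raises the barrier, counted from the reactant at its lowest located minimum, by 1.6 kcal/mol. Next, going from B3LYP-D3(BJ)/def2-SVP to ωB97X-D/def2-SVP//B3LYP-D3(BJ)/def2-SVP, in electronic energy in the gas phase, raises the barrier, counted from the reactant at its lowest located minimum, by 3.9 kcal/mol. Then, going from B3LYP-D3(BJ)/def2-SVP to ωB97X-D/6-311+G(d,p)//B3LYP-D3(BJ)/def2-SVP, in electronic energy in the gas phase, raises the barrier, counted from the reactant at its lowest located minimum, by 4.9 kcal/mol.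

What of a surrounding medium? The barrier, counted from the reactant at its lowest located minimum, moves by 0.0 kcal/mol on the way from the gas phase into a conductor-like polarizable continuum model of acetonitrile, at B3LYP-D3(BJ)/def2-SVP, in electronic energy: the two values count as about the same. Likewise, the barrier, counted from the reactant at its lowest located minimum, moves by 0.1 kcal/mol on the way from the gas phase into the SMD (solvation model based on density) continuum model of acetonitrile, at B3LYP-D3(BJ)/def2-SVP, in electronic energy: the two values count as about the same. A second medium comes next: the barrier, counted from the reactant at its lowest located minimum, moves by 0.1 kcal/mol on the way from the gas phase into a conductor-like polarizable continuum model of toluene, at B3LYP-D3(BJ)/def2-SVP, in electronic energy: the two values count as about the same. Its other model adds this: the barrier, counted from the reactant at its lowest located minimum, moves by 0.2 kcal/mol on the way from the gas phase into the SMD (solvation model based on density) continuum model of toluene, at B3LYP-D3(BJ)/def2-SVP, in electronic energy: the two values count as about the same.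

Where does the step lead? The path ends with a -38.5 kcal/mol reaction energy between the minima at the two ends of the path, in electronic energy at ωB97M-V/def2-TZVP//B3LYP-D3(BJ)/def2-SVP in the gas phase. The same path shows a -35.9 kcal/mol reaction energy between the minima at the two ends of the path, in electronic energy at B3LYP-D3(BJ)/def2-SVP in the gas phase. The calculation finds a -45.6 kcal/mol reaction energy between the reactant and the product, each at its lowest located minimum, in electronic energy at ωB97M-V/def2-TZVP//B3LYP-D3(BJ)/def2-SVP in the gas phase. The blind forecast of -33.0 kcal/mol for the reaction energy in electronic energy between the reactant and the product, each at its lowest located minimum at ωB97M-V/def2-TZVP//B3LYP-D3(BJ)/def2-SVP in the gas phase turned out 12.6 kcal/mol too high.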